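Groups, straight off the drawing: an ethyl group at one end of a three-carbon chain, a methyl group at the other, and an acyl group on an oxygen at the methyl end, all in `CC[C:8](=[O:7])/[CH:6]=[C:3](/C)[O:5][C:2](=O)CC(=O)OC>>CC/[C:8]([O:7][C:2](=O)CC(=O)OC)=[CH:6]/[C:3](C)=[O:5]`. The step drawn here, read from left to right, is a 1,5-shift of an acyl group between the two oxygens of an enol ester of a 1,3-dicarbonyl compound.

The reactant, atom by atom. C8 is a ketone carbon: it carries the ethyl group, a double bond to O7 and a single bond to C6. C6 bears one hydrogen and a double bond to C3, and it is the only reacting atom with a hydrogen on it. C3 carries the methyl group and O5, so C3 is the enol carbon of the enol ester. O5 is the single link to C2. C2 is the carbonyl carbon of the acyl group: it has a doubly bonded oxygen of its own and, on its other side, a methylene carbon that carries a methyl ester group. The two oxygens in play are O5 and O7, joined through the chain O5, C3, C6, C8, O7. Both sides of the reaction hold the same atoms, one molecule on the left and one on the right. The ethyl group, the methyl group and the methyl ester group keep their bonds as drawn.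

Six bonds change. O7-C2 forms and O5-C2 breaks. The other four change order inside the chain: C8-C6 rises to a double bond, C3-O5 rises to a double bond, O7-C8 drops to a single bond and C6-C3 drops to a single bond.

The product is an enol ester with the acyl group on O7: C8 is now the enol carbon, bearing the ethyl group and O7, and C3 is now a ketone carbon, bearing the methyl group and O5 as its carbonyl oxygen.

Counted from the reactant at its lowest located minimum; in this class one molecule passes through the saddle point; all at B3LYP-D3(BJ)/def2-SVP, geometries and harmonic frequencies too, as an ideal gas at 298.15 K and 1 atm. From electronic to Gibbs free energy a barrier adds three changes: zero-point energy, thermal enthalpy, and entropy times minus the temperature. In electronic energy 12.3 kcal/mol, in free energy 12.4 kcal/mol: this reaction's correction comes to +0.1 kcal/mol. The entropy term alone comes to +0.9 kcal/mol: a single molecule keeps its translation and nearly all its rotation on the way to the saddle point. In the 213 reactions counted for this class the median correction is +0.7 kcal/mol, four in five from -0.2 kcal/mol to +1.6 kcal/mol; here it lies inside that range. For a further reaction of the class: its electronic barrier plus 0.7 kcal/mol, margin 0.9 kcal/mol: enough in at least four of five counted reactions. This reaction's own sum, 13.0 kcal/mol, misses the computed 12.4 kcal/mol by 0.6 kcal/mol: inside the margin.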